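Notes on one fork. Two molecules, `CC/[CH:9]=[N+:5](/C)[O-:2]` and `N#CC[CH:7]=[CH2:3]`, can join along four paths. What differs is which alkene carbon ends up on which atom, and whether the path goes by the name exo or endo.

Start with the structures. In the molecule with the charges, C9 carries the ethyl group, N5 carries the methyl group and the positive charge, and O2 carries the negative charge. In the alkene, C7 carries the cyanomethyl group and C3 is the bare methylene end. C9 and O2 each have to bond to one alkene carbon, and there are two ways of pairing them. Either way, a five-membered ring closes through C9, N5, O2, C3 and C7, and N5 stays bonded to O2 in the drawn product.

One pairing puts the substituted carbon at oxygen, as in `CC/[CH:9]=[N+:5](/C)[O-:2].N#CC[CH:7]=[CH2:3]>>CC[C@@H:9]1[N:5](C)[O:2][C@H:7](CC#N)[CH2:3]1`. Here C9-C3 forms and O2-C7 forms, while C9-N5 drops to a single bond and C3-C7 drops to a single bond. Two paths share these bond changes: the exo one leads to `CC[C@H:9]1[CH2:3][C@@H:7](CC#N)[O:2][N:5]1C` and the endo one to `CC[C@H:9]1[CH2:3][C@H:7](CC#N)[O:2][N:5]1C`. The drawn products differ in configuration at C7.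

The other pairing puts the substituted carbon at carbon, as in `CC/[CH:9]=[N+:5](/C)[O-:2].N#CC[CH:7]=[CH2:3]>>CC[C@@H:9]1[N:5](C)[O:2][CH2:3][C@H:7]1CC#N`. Here C9-C7 forms and O2-C3 forms, while C9-N5 drops to a single bond and C7-C3 drops to a single bond. The endo path leads to `CC[C@H]1[C@H](CC#N)CON1C` and the exo path to `CC[C@H]1[C@@H](CC#N)CON1C`.

Open questions: how far have the new bonds come at each transition state? How high is each barrier? Does the pairing or the name go with the gaps between them?

A note for the progress figures: bond orders are Wiberg bond orders in the IAO basis, at B3LYP-D3(BJ)/def2-SVP.

Take the exo substituted carbon at oxygen path. The optimised structure has 2.17 Å for C9-C3 and 2.14 Å for O2-C7 at the transition state of the exo substituted carbon at oxygen path. On average the two forming bonds stand at 37% of their change in bond order, with a synchronicity of 0.92 at the transition state of the exo substituted carbon at oxygen path.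

Its endo partner comes next, with the same two new bonds. The calculation finds 2.13 Å for C9-C3 and 2.12 Å for O2-C7 at the transition state of the endo substituted carbon at oxygen path. On average the two forming bonds stand at 40% of their change in bond order, with a synchronicity of 0.91 at the transition state of the endo substituted carbon at oxygen path.

Now the other pairing, starting with its endo path. The computed structure has 2.15 Å for C9-C7 and 2.06 Å for O2-C3 at the transition state of the endo substituted carbon at carbon path. On average the two forming bonds stand at 41% of their change in bond order, with a synchronicity of 0.97 at the transition state of the endo substituted carbon at carbon path.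

Its exo path remains. There the saddle point shows 2.19 Å for C9-C7 and 2.08 Å for O2-C3 at the transition state of the exo substituted carbon at carbon path. On average the two forming bonds stand at 41% of their change in bond order, with a synchronicity of 0.98 at the transition state of the exo substituted carbon at carbon path.

Now the barriers. The level is ωB97M-V/def2-TZVP//B3LYP-D3(BJ)/def2-SVP in the gas phase and the energies are given in electronic energy, unless something else is named; a barrier is counted from the separated molecules. Laid out for all four paths, in rising order of the barrier in electronic energy above the separated molecules at ωB97M-V/def2-TZVP//B3LYP-D3(BJ)/def2-SVP in the gas phase: the exo substituted carbon at oxygen path, 12.2 kcal/mol, and the endo substituted carbon at oxygen path, 12.4 kcal/mol, about the same; the endo substituted carbon at carbon path, 13.7 kcal/mol; the exo substituted carbon at carbon path, 15.1 kcal/mol.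

What about the two paths with the substituted carbon at oxygen? The barrier in electronic energy above the separated molecules at ωB97M-V/def2-TZVP//B3LYP-D3(BJ)/def2-SVP in the gas phase of the exo substituted carbon at oxygen path and that of the endo substituted carbon at oxygen path lie 0.2 kcal/mol apart, which counts as about the same. For this pair, the exo substituted carbon at oxygen path and the endo substituted carbon at oxygen path lie too close to name a winner.

Next, the exo substituted carbon at oxygen path against the endo substituted carbon at carbon path: the barrier in electronic energy above the separated molecules at ωB97M-V/def2-TZVP//B3LYP-D3(BJ)/def2-SVP in the gas phase of the exo substituted carbon at oxygen path lies 1.5 kcal/mol below that of the endo substituted carbon at carbon path. Across the two exo paths, the barrier in electronic energy above the separated molecules at ωB97M-V/def2-TZVP//B3LYP-D3(BJ)/def2-SVP in the gas phase of the exo substituted carbon at carbon path lies 2.9 kcal/mol above that of the exo substituted carbon at oxygen path. All four paths span a range of 2.9 kcal/mol between the lowest and the highest value of the barrier in electronic energy above the separated molecules at ωB97M-V/def2-TZVP//B3LYP-D3(BJ)/def2-SVP in the gas phase in the series.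

Where on the path does each transition state stand? The transition state of the exo substituted carbon at oxygen path is early, and the transition state of the endo substituted carbon at oxygen path is early. For the other pairing, the transition state of the endo substituted carbon at carbon path is central, and the transition state of the exo substituted carbon at carbon path is central. As for the two new bonds on that exo path, C9-C7 and O2-C3 are about equally far along at the transition state of the exo substituted carbon at carbon path.

Now the products. The exo substituted carbon at oxygen path has a reaction energy on the exo substituted carbon at oxygen path of -34.7 kcal/mol in electronic energy between the separate, relaxed molecules of the two sides at ωB97M-V/def2-TZVP//B3LYP-D3(BJ)/def2-SVP in the gas phase. Beside it stands a reaction energy on the endo substituted carbon at oxygen path of -35.7 kcal/mol in electronic energy between the separate, relaxed molecules of the two sides at ωB97M-V/def2-TZVP//B3LYP-D3(BJ)/def2-SVP in the gas phase. The other pairing shows a reaction energy on the endo substituted carbon at carbon path of -31.6 kcal/mol in electronic energy between the separate, relaxed molecules of the two sides at ωB97M-V/def2-TZVP//B3LYP-D3(BJ)/def2-SVP in the gas phase. Then comes a reaction energy on the exo substituted carbon at carbon path of -30.9 kcal/mol in electronic energy between the separate, relaxed molecules of the two sides at ωB97M-V/def2-TZVP//B3LYP-D3(BJ)/def2-SVP in the gas phase.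

Does the reaction energy go along with the barrier here?

Among the four paths, in every pair that differs in both, the lower barrier in electronic energy above the separated molecules at ωB97M-V/def2-TZVP//B3LYP-D3(BJ)/def2-SVP in the gas phase goes with the lower reaction energy between the separate, relaxed molecules of the two sides; in one further pair the barrier differs though the reaction energy does not.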